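Let us put the two partners on the board and read what sits where. The acid is `O=CO`, with labels `O=[CH:8]O`: C8 carries a carbonyl oxygen, a hydroxyl group and the hydrogen H8. The other partner is `[H]/N=C(\O)N=C=C`, with labels `[H]/[N:3]=[C:5](\O)[N:6]=[C:2]=C`. Here N3 is an imine nitrogen with one hydrogen of its own, C5 bears a hydroxyl group and links N3 to N6, and N6 is doubly bonded to C2, which in turn is doubly bonded to a terminal methylene end. The product is `C=[C:2](/[N:6]=[C:5](/O)[NH2:3])[C:8](=O)O`.

What must happen can be read from these drawings. C8-C2 forms, N3-H8 forms, and C8-H8 breaks. Along the chain between them, C5-N3 drops to a single bond, C5-N6 rises to a double bond, and C2-N6 drops to a single bond. Count the reacting atoms, C8, H8, N3, C5, N6 and C2, and we have a ring of six in the transition state.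

What would one say with the structures alone? The forecaster reasoned that the formyl carbon-hydrogen bond is strong and that the hydrogen would be moving to a nitrogen of limited basicity. It reasoned that the hydrogen transfer should therefore be the expensive part. The forecaster thought that the central cumulene carbon should take a new bond willingly, but that the carboxyl carbon would be a reluctant nucleophile. From this it expected a barrier above those of ordinary pericyclic additions. The forecaster argued that the hydrogen passes between two heavy atoms inside the same ring, so that the loss of its old bond and the making of its new one should run together. It expected a transition state in the middle of the path. It also expected one continuous stage through that single transition state.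

Now we walk the path, and we need two conventions. On energies: unless something else is named, an energy here is an electronic energy at B3LYP-D3(BJ)/def2-SVP in the gas phase, and a barrier is counted from the complex of the two partners. On the bonds: by bond order is meant the Wiberg bond order in the IAO basis.

The place to look is the top of the climb, with an eye on where H8 stands between C8 and N3 and on the gap from C8 to C2: 39% into the stretch of the path in which the bonds change, the electronic energy at B3LYP-D3(BJ)/def2-SVP in the gas phase stands at 31.2 kcal/mol above the complex of the two partners; C8-C2 is 2.27 Å long (bond order 0.23), N3-H8 is 1.30 Å long (0.43), C8-H8 is 1.39 Å long (0.43). For the height of this step the calculation gives a barrier in electronic energy above the complex of the two partners at B3LYP-D3(BJ)/def2-SVP in the gas phase that comes to 31.2 kcal/mol. On the same geometries, the calculation also gives a barrier in electronic energy above the complex of the two partners at ωB97M-V/def2-TZVP//B3LYP-D3(BJ)/def2-SVP in the gas phase that comes to 36.0 kcal/mol. On the height: the blind forecast of 38.0 kcal/mol for the barrier in electronic energy above the complex of the two partners at B3LYP-D3(BJ)/def2-SVP in the gas phase came out 6.8 kcal/mol too high. On the location of the top: the blind forecast that the transition state would be central holds: judged by how far the bond changes have come, the transition state is central.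

Next we move on toward the product end and look at the carbon-carbon contact once more, and at what remains between C8 and H8: 76% into the stretch of the path in which the bonds change, the electronic energy at B3LYP-D3(BJ)/def2-SVP in the gas phase stands at 0.7 kcal/mol above the complex of the two partners; C8-C2 is 1.95 Å long (bond order 0.69), N3-H8 is 1.01 Å long (0.85), C8-H8 is 2.00 Å long (0.04).

Two questions are left on the board. On the sequence of the two bonds to hydrogen: the blind forecast that the two bonds would change together along the path is left without a verdict here. On the shape of the path: the forecast that the path would run in one stage holds: the path has a single stage.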